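Drawn as `C[N+:1]([C-:7](c1cccc(Cl)c1)[CH:8]=[CH2:6])=[CH2:9]>>C[N:1]1[C:7](c2cccc(Cl)c2)=[CH:8][CH2:6][CH2:9]1`, the reactant carries a methyl group on N1, which holds the formal positive charge and is double-bonded to the methylene end C9. The formal negative charge stands on C7, the other carbon attached to N1. C7 bears two carbon substituents: a phenyl ring with a chlorine at the meta position, and a vinyl group made up of C8 and the terminal methylene carbon C6. The two atoms at the ends of the reacting chain, C9 and C6, each carry two hydrogens and no other substituent, and N1, C7 and C8 lie between them. In the single step drawn, the new C9-C6 bond forms. In the same step, N1-C9 drops to a single bond, C8-C6 drops to a single bond, and C7-C8 rises to a double bond. The product has no formal charges, and what is new in it is a five-membered ring containing one nitrogen atom. Each of C9 and C6 is now a saturated carbon.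

Of this reaction's class 39 reactions are computed by us and summarised on a card (the numbers of one class's reactions, counted together); each is, as drawn, a 1,5-electrocyclisation of a C-vinyl azomethine ylide; all of them start from an N-methyl azomethine ylide with a CH2 end and with a vinyl group and a second group on its other carbon. The setting: electronic energy, ωB97M-V/def2-TZVP//B3LYP-D3(BJ)/def2-SVP, the gas phase; a barrier is measured from the minimum at the reactant end of the path. The barriers on the card centre on a median of 7.2 kcal/mol and, for eight of ten, stay between 6.1 kcal/mol and 8.2 kcal/mol. How far the median of the others carries as an estimate, the members show: left out in turn and given it, they are missed by 0.7 kcal/mol on the mean; for 97% of them it lies within two kcal/mol. The card's estimate for this reaction, made without it, comes to 7.2 kcal/mol. Calculated, this reaction's barrier is 7.2 kcal/mol. That lies inside the span of the card's middle eight tenths. Estimate and calculation agree to the tenth, where the card's mean error is 0.7 kcal/mol. At the saddle point, for C9-C6 eight of ten of the card's reactions have 2.44 Å to 2.48 Å, the card estimates 2.45 Å, and the calculation gives 2.45 Å.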